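Look at the starting molecule with me: `O=[C:6]=[C:4](O)[CH2:8][CH:7]=O`. You can read a chain off the drawing. C6 is the carbon at the cumulated end, double-bonded to its oxygen on one side and to C4 on the other. C4 bears a hydroxyl group and is joined to the methylene carbon C8. C8 in turn holds C7, the carbon of the aldehyde group.

Now look at the product, `O=[C:6]([CH:7]=O)[C:4](O)=[CH2:8]`. Where has the aldehyde carbon gone? It sits on C6. So the bond C6-C7 forms and the bond C7-C8 breaks. The formyl group moves along the chain from C8 to C6. What happens to the carbons between? C4-C8 rises to a double bond, and C6-C4 drops to a single bond. Count the atoms that take part, C6, C4, C8 and C7, and you see the ring of four atoms that the reacting atoms form at the transition state.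

How high is the barrier for such a shift? You can ask that before you treat the case itself, if you have relatives of it to lean on. What makes them relatives?

The class is defined by the bonds that form, break and change their bond order (C6-C7 forms, C7-C8 breaks, and C4-C8 and C6-C4 change their bond order), by one reactant molecule and by the RGD1 data set, computed anew at B3LYP-D3(BJ)/def2-SVP; nothing else is shared by rule. The numbers of the class are counted over 55 of the reactions of this class from the RGD1 data set that we have computed anew, each with a path of our own that joins its two ends.

A word on conventions, and then the energies: what follows is electronic energy at ωB97M-V/def2-TZVP on geometries from B3LYP-D3(BJ)/def2-SVP in the gas phase wherever nothing else is named, with each barrier counted from the minimum at the reactant end of the path. The anchor you start from is a median barrier of the class of 66.0 kcal/mol in electronic energy above the minimum at the reactant end of the path. How wide is the spread upward? The set reaches a 90th-percentile barrier of the class of 89.3 kcal/mol.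

What does this give for our molecule? Here the class card's estimate of 66.2 kcal/mol for the barrier in electronic energy above the minimum at the reactant end of the path at ωB97M-V/def2-TZVP//B3LYP-D3(BJ)/def2-SVP in the gas phase, made without this reaction, came out 11.0 kcal/mol too high. How good is such a figure over the whole set? The test yields a mean absolute error of 13.1 kcal/mol for the card's own estimate of the barrier in electronic energy (the median of the other members), each member left out in turn, and for 7% of the members the left-out estimate lies within two kcal/mol of the calculated barrier.

Now turn to the case itself. For our ketene the path over the saddle point has a barrier of 55.2 kcal/mol in electronic energy above the minimum at the reactant end of the path at ωB97M-V/def2-TZVP//B3LYP-D3(BJ)/def2-SVP in the gas phase. And where does the path end? The product side gives a reaction energy of -10.2 kcal/mol in electronic energy between the minima at the two ends of the path at ωB97M-V/def2-TZVP//B3LYP-D3(BJ)/def2-SVP in the gas phase, while the set of relatives has a median reaction energy of the class of 6.2 kcal/mol in electronic energy.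

The lengths remain. How far apart are the carbons when the formyl group is in transit? Among the relatives you find a 90th-percentile C6-C7 length of 2.38 Å at the transition states of the class and a 90th-percentile C7-C8 length of 2.33 Å. For the new bond, the class card's estimate of 1.98 Å for C6-C7 at the transition state, made without this reaction, came out 0.26 Å too long. For the old bond, the class card's estimate of 1.96 Å for C7-C8 at the transition state, made without this reaction, came out 0.15 Å too long. The optimised saddle point of our molecule has 1.72 Å for C6-C7 and 1.81 Å for C7-C8 at the transition state. One more convention is needed if you want to say how far a bond has come: by bond order is meant the Wiberg bond order in the IAO basis, at B3LYP-D3(BJ)/def2-SVP. Which of the two bonds has come further, then? By that count, at the transition state, C6-C7 is further along than C7-C8, and the saddle point is central.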